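What does the step `Fc1c(F)c(F)c(-c2cc[n:5]cc2)c(F)c1F.[CH2:4]1[O:8][O:1]1>>Fc1c(F)c(F)c(-c2cc[n+:5]([O-:8])cc2)c(F)c1F.[CH2:4]=[O:1]` make and break, and how does it stand in its class?

As drawn, from left to right, this step is an oxidation of a pyridine at nitrogen to its N-oxide by a dioxirane.

N5-O8 forms; O8-O1 breaks; O8-C4 breaks. O1-C4 rises to a double bond. The left side holds two molecules. One is a pyridine, a six-membered ring of five carbons and the nitrogen N5. The ring carbon opposite N5 carries a phenyl ring, and each of the five remaining positions of that phenyl ring carries a fluorine. N5 is bonded to two ring carbons, each of which bears one hydrogen, and N5 has no substituent of its own and no formal charge. The other molecule is the dioxirane, a three-membered ring of C4, O8 and O1. C4 bears two hydrogens, and neither ring oxygen bears anything outside the ring. The right side also holds two molecules. One is the N-oxide of the pyridine: O8 has passed to N5 and has N5 as its one neighbour. O8 carries a formal negative charge, and N5 carries a formal positive charge. N5 now has three neighbours, the two ring carbons and O8. The other molecule is formaldehyde, in which O1 has C4 as its one neighbour and C4 has three neighbours, the two hydrogens and O1. The three-membered ring is gone.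

The comparison is of electronic energies in the gas phase; one set of geometries, optimised at B3LYP-D3(BJ)/def2-SVP, serves both levels; by reaction energy is meant the difference between the separate, relaxed molecules of the two sides. For this step the calculation gives a reaction energy of -35.3 kcal/mol at B3LYP-D3(BJ)/def2-SVP and of -27.4 kcal/mol at ωB97M-V/def2-TZVP; the shift is +7.9 kcal/mol. Over 36 counted steps of this class, the shift has its median at +6.8 kcal/mol; +6.2 kcal/mol to +7.7 kcal/mol holds eight of ten; among those counted, this step lies over that span. For a further step in this class, the estimate of the reaction energy at ωB97M-V/def2-TZVP is the value at B3LYP-D3(BJ)/def2-SVP plus 6.8 kcal/mol; 0.9 kcal/mol is the margin (how far that span reaches from its median); that margin is on the change of level alone. On this step: -35.3 kcal/mol plus 6.8 kcal/mol gives -28.5 kcal/mol; at ωB97M-V/def2-TZVP the calculation gives -27.4 kcal/mol; the difference, 1.1 kcal/mol, is outside the margin; taken over unchanged, the value at B3LYP-D3(BJ)/def2-SVP would lie 7.9 kcal/mol from the one at ωB97M-V/def2-TZVP.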